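Student: What happens, bond by bond, when this nitrone meets this alkene?

Tutor: Begin with the groups, as the drawing has them: `COC(=O)C[N+:7](=[CH2:5])[O-:6].CCC[CH:8]=[CH2:3]>>CCC[C@H:8]1[O:6][N:7](CC(=O)OC)[CH2:5][CH2:3]1`. In the left partner, N7 carries a formal positive charge and has three neighbours: O6 with its formal negative charge, the methylene end C5 through a double bond, and a methylene group that leads on to the methyl ester group. In the right partner, C8 carries the propyl group and is double-bonded to C3, a methylene end.

As drawn, from left to right, this step is a 1,3-dipolar cycloaddition of a nitrone to an alkene.

Now read across the arrow. The product has a ring of five atoms: one oxygen, one nitrogen and three carbons. The propyl group sits on the ring carbon next to the oxygen, and the chain with the ester group stays on the nitrogen. Two bonds form, C5-C3 and O6-C8. C5-N7 drops to a single bond, and C3-C8 drops to a single bond. In the new ring, C5 is bonded to C3 and N7, and O6 is bonded to N7 and C8.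

To follow the path, we need two conventions. Unless something else is named, barriers are counted from the complex of the two partners and given in electronic energy, in the gas phase, at B3LYP-D3(BJ)/def2-SVP. Also, the bond orders are of Wiberg's kind, in the IAO basis and the charges are IAO charges. Across the whole path, the path has a single stage.

Keep your eye on two pairs of atoms, C5 with C3 and O6 with C8. 1% into the stretch of the path in which the bonds change, the electronic energy at B3LYP-D3(BJ)/def2-SVP in the gas phase stands at 4.7 kcal/mol above the complex of the two partners; C5-C3 is 2.74 Å long (bond order 0.06), O6-C8 is 2.57 Å long (0.06).

Where does the transition state lie? 45% of the stretch of the path in which the bonds change lies before the transition state.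

How far have the bond changes come at that point? Judged by how far the bond changes have come at the transition state, 36% on average (under 40% early, over 60% late), the transition state is early; the per cent of the stretch says where it lies on the way, which is another measure.

How high is the barrier? The calculation gives a 12.6 kcal/mol barrier in electronic energy above the complex of the two partners at B3LYP-D3(BJ)/def2-SVP in the gas phase. Beside it stands a 16.7 kcal/mol barrier in electronic energy above the complex of the two partners at ωB97M-V/def2-TZVP//B3LYP-D3(BJ)/def2-SVP in the gas phase.

Now look again at the same two pairs, C5 with C3 and O6 with C8, on the product side of the saddle point. 98% into the stretch of the path in which the bonds change, the electronic energy at B3LYP-D3(BJ)/def2-SVP in the gas phase stands at 20.3 kcal/mol below the complex of the two partners; C5-C3 is 1.58 Å long (bond order 0.97), O6-C8 is 1.61 Å long (0.84). At 98% of that stretch the path is not yet at its end: the energy there lies 8.4 kcal/mol above the minimum at the product end of the path. For the whole step there is a reaction energy of -28.7 kcal/mol in electronic energy between the minima at the two ends of the path at B3LYP-D3(BJ)/def2-SVP in the gas phase. This step's numbers are for its endo transition state, which lies above the exo one.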